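`C=C[N:4]=[N+:2]=[N-:3].FC(F)(F)C[C:5]#[CH:7]>>C=C[n:4]1[n:2][n:3][cH:7][c:5]1CC(F)(F)F`

`C=C[N:4]=[N+:2]=[N-:3].c1cc(C[C:5]#[CH:7])co1>>C=C[n:4]1[n:2][n:3][cH:7][c:5]1Cc1ccoc1`

As drawn, from left to right, either reaction is a 1,3-dipolar cycloaddition of an azide to an alkyne.

What stays the same in the trifluoromethyl member and the 3-furyl member is the azide, a chain of three nitrogen atoms, N4, N2 and N3, with a vinyl group on N4, and the terminal alkyne unit, in which C7 carries a hydrogen and C5 carries a methylene carbon. In each reaction two bonds form, N4-C5 and N3-C7, and no bond is drawn as breaking. The atoms N4, N2, N3, C7 and C5 close a five-membered ring, in which C5-C7, the triple bond of the alkyne, and N2-N3 stand as ring bonds. The one group that is changed is bonded to the methylene carbon: a trifluoromethyl group in the trifluoromethyl member, and in the 3-furyl member a furan ring of four carbons and one oxygen. This group stands on no reacting atom and on no atom of the new ring; the methylene carbon lies between the group and C5. Each product is a triazole with three adjacent nitrogen atoms and two carbons in its ring, the vinyl group on N4, a hydrogen on C7, and on C5 the methylene carbon with the group of its member.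

Gaps of 1.0 kcal/mol or less are left uncalled; the numbers compared are electronic energies in the gas phase; the energies at both levels rest on the geometries optimised at B3LYP-D3(BJ)/def2-SVP; either member's barrier starts from the separated molecules.

The trifluoromethyl member's barrier stands at 13.9 kcal/mol and the 3-furyl member's at 12.4 kcal/mol at B3LYP-D3(BJ)/def2-SVP; the 3-furyl member's is the lower by 1.5 kcal/mol.

At B3LYP-D3(BJ)/def2-TZVP the barrier is 17.6 kcal/mol for the trifluoromethyl member and 16.4 kcal/mol for the 3-furyl member: the two lie 1.2 kcal/mol apart, and the 3-furyl member has the lower barrier.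

From B3LYP-D3(BJ)/def2-SVP to B3LYP-D3(BJ)/def2-TZVP the trifluoromethyl member's barrier moves by +3.7 kcal/mol and the 3-furyl member's by +4.0 kcal/mol; taken as the 3-furyl member's barrier less the trifluoromethyl member's, the gap is -1.5 kcal/mol at B3LYP-D3(BJ)/def2-SVP and -1.2 kcal/mol at B3LYP-D3(BJ)/def2-TZVP, a move of 0.3 kcal/mol.

Among 420 counted pairs that 327 reactions of the class form, the median size of a barrier's move is 3.9 kcal/mol, that of a gap's move 0.3 kcal/mol; 0.7 kcal/mol or less is the move of eight gaps in ten; among the 226 pairs with a called gap at B3LYP-D3(BJ)/def2-SVP the order is the same at B3LYP-D3(BJ)/def2-TZVP for 183, the other way round for 1 and too close to call for 42; this pair is among those counted.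

For a further pair of this class, the gap at B3LYP-D3(BJ)/def2-SVP carries over to B3LYP-D3(BJ)/def2-TZVP as it is, within 0.7 kcal/mol in eight cases of ten; a barrier by itself moves by 3.9 kcal/mol in the median, at least twice as far as a gap (0.3 kcal/mol); the 0.7 kcal/mol comes from the spread of the gaps' moves and says nothing of the error of either level.

This pair's own move of the gap, 0.3 kcal/mol, lies within the 0.7 kcal/mol that covers eight cases of ten; and the order stands: the lower barrier is the 3-furyl member's at B3LYP-D3(BJ)/def2-SVP and at B3LYP-D3(BJ)/def2-TZVP.

How often such an estimate holds was counted on some computed cases of the class; for further cases it may hold less often.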